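Notes to self on a pair of four-ring closures. Start from the drawings. The hydroxy member is `C=[C:4](/[C:5](O)=[CH:2]\C)[NH:9]C>>C=[C:4]1[C-:5](O)[C@H:2](C)[N@H+:9]1C`, the hydrogen member is `C=[C:4](/[CH:5]=[CH:2]\C)[NH:9]C>>C=[C:4]1[CH-:5][C@@H:2](C)[N@@H+:9]1C`. In both, N9 carries a methyl group and a hydrogen and sits on C4, which also bears an exocyclic methylene. C4 is joined to C5, C5 is double-bonded to C2, and C2 carries a methyl group. The new bond N9-C2 forms, so a ring of four atoms closes: N9, C4, C5, C2. C5-C2 drops to a single bond. The product is drawn with a positive formal charge on N9 and a negative one on C5. The one change between the members is the group on C5: hydroxy or hydrogen. C5 is a reacting atom and is bonded directly to C2, the carbon that N9 attacks.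

What would one expect before seeing any number? The forecaster reasoned that the barrier should depend on how easily the charge separation develops while the small ring closes. It reasoned that with hydrogen on C5 the developing negative charge could spread toward the exocyclic methylene. The forecaster argued that the oxygen lone pairs would repel the new lone pair on C5, and that the pull of oxygen through the single bond would only partly offset this. It thought that the hydroxy group would also tie up the reactant through conjugation, and that this stabilization would be lost on the way to the transition state. The hydrogen member was therefore expected to cyclize over the lower barrier, by a moderate margin.

Convention for the energies: the level is ωB97M-V/def2-TZVP//B3LYP-D3(BJ)/def2-SVP in the gas phase and the energies are given in electronic energy, unless something else is named; a barrier is counted from the minimum at the reactant end of the path. On the ordering, the blind forecast that the hydrogen member would have the lower barrier holds: the barrier in electronic energy above the minimum at the reactant end of the path at ωB97M-V/def2-TZVP//B3LYP-D3(BJ)/def2-SVP in the gas phase for the hydrogen member, 64.4 kcal/mol, is lower than that for the hydroxy member, 71.4 kcal/mol. For the effect of the swap the calculation gives that the barrier in electronic energy above the minimum at the reactant end of the path at ωB97M-V/def2-TZVP//B3LYP-D3(BJ)/def2-SVP in the gas phase of the hydroxy member lies 7.0 kcal/mol above that of the hydrogen member. On the size of it, the blind forecast of 3.0 kcal/mol for the gap by which the hydrogen member would lie below the other, both barriers taken in electronic energy above the minimum at the reactant end of the path at ωB97M-V/def2-TZVP//B3LYP-D3(BJ)/def2-SVP in the gas phase, came out 4.0 kcal/mol too small.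

Now the transition states. N9-C2 is the bond to ask about. A note on terms: bond orders are Wiberg bond orders in the IAO basis, at B3LYP-D3(BJ)/def2-SVP. By the calculation, N9-C2 at the transition state of the hydrogen member, 1.86 Å, is longer than that bond at the transition state of the hydroxy member, 1.82 Å. As for how far that bond has come, the share of its change in bond order that N9-C2 has made at the transition state of the hydrogen member, 65%, and that at the transition state of the hydroxy member, 69%, are about the same. On position along the path, the transition state is late in both members. Where does the step end? The calculation finds that the reaction energy in electronic energy between the minima at the two ends of the path at ωB97M-V/def2-TZVP//B3LYP-D3(BJ)/def2-SVP in the gas phase for the hydrogen member, 51.6 kcal/mol, is lower than that for the hydroxy member, 59.3 kcal/mol. To check against the geometry's own level, the calculation gives a 71.5 kcal/mol barrier in electronic energy above the minimum at the reactant end of the path at B3LYP-D3(BJ)/def2-SVP in the gas phase for the hydroxy member. Its partner shows a 65.0 kcal/mol barrier in electronic energy above the minimum at the reactant end of the path at B3LYP-D3(BJ)/def2-SVP in the gas phase for the hydrogen member.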